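One bond has to be made and one has to be broken in `COC[C:1](COC)=[O+:4][BH3-:8]>>COC[CH:1](COC)[O:4][BH2:8]`: H8-C1 is the new bond, and B8-H8 breaks. As drawn, from left to right, this step is a hydride shift from boron to carbon in the Lewis adduct of a borane and a carbonyl compound.

The reactant, `[BH3-:8][O+:4]=[C:1](COC)COC`, is drawn with two formal charges, a positive one on O4 and a negative one on B8. O4 is joined to C1 by a double bond and to B8 by a single bond. B8 has four neighbours, namely O4 and three hydrogens, and H8 is the one of those hydrogens that moves. The other two hydrogens stay on boron from one side of the arrow to the other. C1 is the carbonyl carbon, and it carries no hydrogen in the reactant. Its two remaining substituents are identical methoxymethyl groups. Each is attached to C1 through a methylene carbon, and each methylene carbon bears an ether oxygen with a methyl group on it, so an ether oxygen stands two bonds away from C1 on either side. No bond inside these two arms changes, and the molecule contains no ring as drawn.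

The reacting atoms make up a chain of B8, O4 and C1, with O4 in the middle. H8 sits on one end of this chain in the reactant and on the other end in the product. The product, `[BH2:8][O:4][CH:1](COC)COC`, is a borane bearing an alkoxy group, and it is drawn with no formal charge on any atom. C1 goes from three neighbours to four, which are H8, O4 and the two methylene carbons. C1-O4 drops to a single bond. B8-O4 is drawn as a single bond on both sides of the arrow. B8 has three neighbours in the product, namely O4 and the two remaining hydrogens. O4 links C1 to B8 in the product, and C1 remains flanked by the same two methoxymethyl groups.

Energies are electronic, at B3LYP-D3(BJ)/def2-SVP in the gas phase, counted from the minimum at the reactant end of the path; how far a bond has come means the share made of its change in Wiberg bond order between the path's two ends. The step has a barrier of 15.4 kcal/mol and a reaction energy of -34.7 kcal/mol. The saddle point has H8-C1 at 2.13 Å (bond order 0.05) and B8-H8 at 1.23 Å (bond order 0.90). At the saddle point the two forming and breaking bonds have come 5% of their way on the mean; its class, 85 steps computed alike, has a median of 10%, with eight of ten from 4% to 14%: this step lies at the lower edge of that span, within a point of its end. Of these steps the half with a reaction energy of -37.5 kcal/mol or under has its saddle points at a median of 12%, the other half at 10%: 2 points apart, the more downhill half the further along, but step by step the tie is weak (a correlation of -0.16 between reaction energy and progress; short of -0.50): in this class the two halves do not part clearly; this step is of the less downhill half. Three classes computed alike, in the order of their median reaction energies, each with that median and with the median of how far the bonds have come at its saddle points: this step's class, 85 steps: -37.5 kcal/mol, 10%; a [2+2] cycloaddition of a ketene with a carbonyl compound to a beta-lactone, 371 steps: -30.4 kcal/mol, 34%; a loss of carbon monoxide from a pyrrole-2,3-dione to an imidoylketene, 128 steps: +37.8 kcal/mol, 74%. A next step of this step's class has 6 points to allow for around the class's median: eight of ten or more of its steps keep within that. At the more reliable ωB97M-V/def2-TZVP the median reaction energy for the loss of carbon monoxide from a pyrrole-2,3-dione to an imidoylketene would be about +29 kcal/mol in place of +37.8 kcal/mol.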